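Which groups sit at the reacting atoms of `CC(C)[C:8](C)=[C:7]=O.FC(F)(F)[CH:5]=[O:1]>>CC(C)[C@:8]1(C)[C:7](=O)[O:1][C@H:5]1C(F)(F)F`? C8, the end carbon of the ketene `C[C:8](=[C:7]=O)C(C)C`, carries a methyl group and an isopropyl group, and a double bond joins it to C7, which carries the ketene oxygen. C5, the carbonyl carbon of the aldehyde `[O:1]=[CH:5]C(F)(F)F`, carries one hydrogen and the trifluoromethyl group, and its double bond goes to O1. Two bonds form, C8-C5 and C7-O1. C8-C7 drops to a single bond, and C5-O1 drops to a single bond. The product `CC(C)[C@]1(C)C(=O)O[C@H]1C(F)(F)F` contains a four-membered ring.

How high should the climb be? The forecaster pictured O1 attacking C7, with C8 then closing onto C5 in one concerted step. It reasoned that the trifluoromethyl group would make the carbonyl at C5 more electrophilic. It thought the two alkyl groups on C8 would make that carbon a better nucleophile. It expected a barrier below that of an unactivated aldehyde. It also reasoned that two pi bonds would have to break in that one step, and that a four-membered ring would have to form as well.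

And how much energy should the reaction release? The forecaster reasoned that turning two pi bonds into two new single bonds should release energy. It expected the four-membered ring to give part of that back.

What does the calculation say of the saddle point? What follows is electronic energy at ωB97M-V/def2-TZVP on geometries from B3LYP-D3(BJ)/def2-SVP in the gas phase wherever nothing else is named, with each barrier counted from the separated molecules. The climb comes out as a barrier in electronic energy above the separated molecules at ωB97M-V/def2-TZVP//B3LYP-D3(BJ)/def2-SVP in the gas phase that comes to 18.5 kcal/mol. The blind forecast of 22.0 kcal/mol for the barrier in electronic energy above the separated molecules at ωB97M-V/def2-TZVP//B3LYP-D3(BJ)/def2-SVP in the gas phase was 3.5 kcal/mol too high.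

What of the two ends of the reaction? Between them lies a reaction energy in electronic energy between the separate, relaxed molecules of the two sides at ωB97M-V/def2-TZVP//B3LYP-D3(BJ)/def2-SVP in the gas phase that comes to -42.2 kcal/mol. The blind forecast of -25.0 kcal/mol for the reaction energy in electronic energy between the separate, relaxed molecules of the two sides at ωB97M-V/def2-TZVP//B3LYP-D3(BJ)/def2-SVP in the gas phase was 17.2 kcal/mol too high.

What do the vibrations do to the barrier? Zero-point energy comes in next, giving a barrier in electronic energy with zero-point energy above the separated molecules at ωB97M-V/def2-TZVP//B3LYP-D3(BJ)/def2-SVP in the gas phase that comes to 19.9 kcal/mol. Enthalpy then yields a barrier in enthalpy above the separated molecules at ωB97M-V/def2-TZVP//B3LYP-D3(BJ)/def2-SVP in the gas phase that comes to 19.1 kcal/mol.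

What does free energy make of it? Going from electronic energy to free energy (harmonic, 1 atm) at B3LYP-D3(BJ)/def2-SVP in the gas phase raises the barrier, counted from the separated molecules, by 15.4 kcal/mol. The saddle point then carries a barrier in free energy (harmonic, 1 atm) above the separated molecules at ωB97M-V/def2-TZVP//B3LYP-D3(BJ)/def2-SVP in the gas phase that comes to 33.9 kcal/mol.

How are the soft vibrations handled? The treatment of low modes after Grimme gives each vibration an entropy between that of a harmonic oscillator and that of a free rotor, closer to the rotor the softer the vibration, while zero-point energy and enthalpy stay harmonic. With it the calculation arrives at a barrier in free energy (low modes after Grimme, 1 atm) above the separated molecules at ωB97M-V/def2-TZVP//B3LYP-D3(BJ)/def2-SVP in the gas phase that comes to 34.3 kcal/mol.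

One choice remains, the standard state. Taken with harmonic vibrations, it gives a barrier in free energy (harmonic, 1 M) above the separated molecules at ωB97M-V/def2-TZVP//B3LYP-D3(BJ)/def2-SVP in the gas phase that comes to 32.0 kcal/mol. With the low modes after Grimme, the account ends at a barrier in free energy (low modes after Grimme, 1 M) above the separated molecules at ωB97M-V/def2-TZVP//B3LYP-D3(BJ)/def2-SVP in the gas phase that comes to 32.4 kcal/mol.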